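The step as drawn is `C/[CH:4]=[N+:1](/C)[O-:3].c1ccc([N:8]=[C:5]=[S:6])cc1>>C[C@H:4]1[N:1](C)[O:3]/[C:5](=[N:8]/c2ccccc2)[S:6]1`. On the left, C4 carries a methyl group and a hydrogen, and its double bond goes to N1. N1 bears a methyl group and the formal positive charge, and O3 on N1 bears the formal negative charge. In the other partner, C5 sits between S6 and N8, and N8 carries a phenyl ring.

Two bonds form: C4-S6 and O3-C5. C4-N1 drops to a single bond, and S6-C5 drops to a single bond. The product holds a five-membered ring.

As drawn, from left to right, this step is a 1,3-dipolar cycloaddition of a nitrone to an isothiocyanate.

This way round at the carbon-sulfur double bond is one of several ways in which these two partners could add: at either double bond of the isothiocyanate group, and either way round at each; calculation alone does not settle which way such partners take in an experiment.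

Which number is the barrier of this step? How does it change with the kind of energy, and with the point from which the count starts?

The setting, unless another is named: electronic energy, ωB97M-V/def2-TZVP//B3LYP-D3(BJ)/def2-SVP, the gas phase, with a barrier measured from the separated molecules. On that footing, the calculation finds a barrier of 8.0 kcal/mol above the separated molecules, in electronic energy at ωB97M-V/def2-TZVP//B3LYP-D3(BJ)/def2-SVP in the gas phase.

What does the motion of the nuclei contribute? Zero-point energy is the vibrational energy that a molecule retains at absolute zero. With this term included, the saddle point stands at a barrier of 9.2 kcal/mol above the separated molecules, in electronic energy with zero-point energy at ωB97M-V/def2-TZVP//B3LYP-D3(BJ)/def2-SVP in the gas phase. The next term brings a barrier of 8.6 kcal/mol above the separated molecules, in enthalpy at ωB97M-V/def2-TZVP//B3LYP-D3(BJ)/def2-SVP in the gas phase.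

And what becomes of the barrier in free energy? The computed value is a barrier of 22.4 kcal/mol above the separated molecules, in free energy (harmonic, 1 atm) at ωB97M-V/def2-TZVP//B3LYP-D3(BJ)/def2-SVP in the gas phase. The treatment of the low modes yields a barrier of 22.9 kcal/mol above the separated molecules, in free energy (low modes after Grimme, 1 atm) at ωB97M-V/def2-TZVP//B3LYP-D3(BJ)/def2-SVP in the gas phase.

What does the standard state contribute? The change of standard state yields a barrier of 20.5 kcal/mol above the separated molecules, in free energy (harmonic, 1 M) at ωB97M-V/def2-TZVP//B3LYP-D3(BJ)/def2-SVP in the gas phase. Its counterpart with the low modes treated is a barrier of 21.0 kcal/mol above the separated molecules, in free energy (low modes after Grimme, 1 M) at ωB97M-V/def2-TZVP//B3LYP-D3(BJ)/def2-SVP in the gas phase.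

Must the count start from the separated molecules? The two partners also meet in a complex at the reactant end of the path, and that minimum is a starting point of its own. It carries a barrier of 16.0 kcal/mol above the complex of the two partners, in electronic energy at ωB97M-V/def2-TZVP//B3LYP-D3(BJ)/def2-SVP in the gas phase. Beside this stands a barrier of 19.1 kcal/mol above the complex of the two partners, in free energy (harmonic, 1 atm) at ωB97M-V/def2-TZVP//B3LYP-D3(BJ)/def2-SVP in the gas phase.

How far apart do the two zeros lie? Counted from the complex of the two partners the barrier in electronic energy at B3LYP-D3(BJ)/def2-SVP in the gas phase is 10.7 kcal/mol higher than counted from the separated molecules. One caution: in a basis of this size each partner borrows the other's basis functions once the two are close, which lowers the complex and the transition state by a few kcal/mol against the separated molecules (basis-set superposition).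

Where does the step lead?

The step has a -12.6 kcal/mol reaction energy between the minima at the two ends of the path, in electronic energy at ωB97M-V/def2-TZVP//B3LYP-D3(BJ)/def2-SVP in the gas phase.

The calculation also yields a -3.6 kcal/mol reaction energy between the minima at the two ends of the path, in electronic energy at B3LYP-D3(BJ)/def2-SVP in the gas phase.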